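In `CC[C:5]1=[CH:4][CH2:2][S:9](=O)(=O)[C@@H:1]1c1ccccc1>>CC/[C:5]([CH:4]=[CH2:2])=[CH:1]/c1ccccc1.O=[S:9]=O`, two bonds have to break: C2-S9 breaks and C1-S9 breaks. No pair of atoms that starts apart ends up joined, and what has to be made is bond order between carbons already linked: C2-C4 rises to a double bond and C5-C1 rises to a double bond, and C4-C5 drops to a single bond.

The reactant `CC[C:5]1=[CH:4][CH2:2][S:9](=O)(=O)[C@@H:1]1c1ccccc1` is a five-membered ring of four carbons and one sulfur. Going round it, S9 is bonded to C1, C1 to C5, C5 to C4, C4 to C2, and C2 back to S9. The sulfur carries two oxygens, each drawn with a double bond. The ring is a cyclic sulfone. C1 bears the phenyl group and one hydrogen, and it is the one stereocentre drawn in the molecule. C5 bears the ethyl group and no hydrogen. C4 bears one hydrogen, and C2 is a methylene carbon. The two carbons attached to sulfur are unlike each other: one carries the phenyl group, the other carries hydrogens alone.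

The products take these atoms apart into two molecules. The sulfur leaves with both its oxygens as sulfur dioxide, `O=S=O`, and its two bonds to oxygen are drawn double on both sides of the arrow. The four ring carbons stay linked in one open chain, the diene `[CH2:2]=[CH:4]/[C:5](=[CH:1]\c1ccccc1)CC`, which runs from the methylene carbon C2 through C4 and C5 to C1. Its two double bonds stand at the ends of that chain, on either side of the single bond between C4 and C5. The ethyl group stays on C5 and the phenyl group stays on C1. C1 is no longer a stereocentre: it is now a double-bond carbon with one hydrogen, and the geometry of that double bond is fixed in the drawing. The ring is gone, and one molecule has become two. How high is the barrier to this extrusion?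

Energies are electronic, at B3LYP-D3(BJ)/def2-SVP; the barrier is counted from the minimum at the reactant end of the path; each number in a solvent rests on single points at the gas-phase geometries and is set against the gas phase; 0.5 kcal/mol or less counts as about the same. The calculation finds a barrier of 20.0 kcal/mol in the gas phase. The conductor-like model raises the barrier by 2.2 kcal/mol in acetonitrile and raises it by 1.3 kcal/mol in toluene. SMD raises the barrier by 2.2 kcal/mol in acetonitrile and raises it by 1.1 kcal/mol in toluene. For each solvent the two continuum models, the conductor-like one and SMD, give barriers within 0.5 kcal/mol of each other. By charge is meant the IAO charge. The labelled atoms are the four carbons C1, C2, C4 and C5 and the sulfur S9, the atoms at which C2-S9 and C1-S9 break, C2-C4 and C5-C1 rise to double bonds, and C4-C5 drops to a single bond. Signs aside, the labelled atoms bear 0.66 e less charge at the transition state than at the reactant end of the path. In every 100 steps computed alike whose labelled atoms bear over 0.10 e less charge, signs aside, at the transition state, acetonitrile in the conductor-like model lowers the barrier in 31, raises it in 33 and leaves it about the same in 36: this step belongs to the 33 with the higher barrier; in SMD acetonitrile raises this step's barrier. With the geometries unchanged, a better level, ωB97M-V/def2-TZVP, gives this step a gas-phase barrier of 35.9 kcal/mol.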